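`F[C:8]([CH:6]=[CH2:5])=[CH2:4].C/[CH:7]=[CH:1]/[N+](=O)[O-]`

One position carries all the variety in this set: C8 of the diene, an inner carbon of the four-carbon chain. Five groups are tried there, namely fluoro, chloro, trifluoromethyl, cyano and methyl. The other reactant is the same nitroalkene throughout, `C/[CH:7]=[CH:1]/[N+](=O)[O-]`, with a methyl group on C7 and the nitro group on C1.

What all five share can be read from one labelled equation, here that of the fluoro member: `F[C:8]([CH:6]=[CH2:5])=[CH2:4].C/[CH:7]=[CH:1]/[N+](=O)[O-]>>C[C@H:7]1[CH2:4][C:8](F)=[CH:6][CH2:5][C@@H:1]1[N+](=O)[O-]`. The two methylene ends of the diene, C5 and C4, each pick up a carbon of the nitroalkene. C5-C1 forms and C4-C7 forms. Within the diene, C5-C6 drops to a single bond and C8-C4 drops to a single bond, while C6-C8 rises to a double bond. In the nitroalkene, C1-C7 drops to a single bond. The product is a cyclohexene with the nitro group and the methyl group on neighbouring ring carbons, and with the varied group on one end of the remaining double bond. At the saddle point the reacting atoms form a ring of six atoms.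

Where does the varied group sit relative to the new bonds? C8 is directly joined to C4, the methylene end that bonds to the methyl-bearing carbon C7. The other methylene end, C5, is two bonds away from C8, and it goes to C1, the carbon that bears the nitro group. The group therefore stands next to one of the two bond-forming sites and away from the other, and this placement is the same in every member. As drawn, the members fall into groups by the atom attached to C8. In `C=CC(=C)F` and `C=CC(=C)Cl` it is a halogen. In `C=CC(=C)C(F)(F)F`, `C=CC(=C)C#N` and `C=CC(=C)C` it is a carbon, which carries three fluorines, a triple bond to nitrogen, or three hydrogens.

How high is the climb, and how does it respond to the group on C8? A word on conventions comes before any energy: barriers are counted from the separated molecules; unless something else is named they are given in electronic energy, in the gas phase, at ωB97M-V/def2-TZVP//B3LYP-D3(BJ)/def2-SVP. Each member's transition state is the endo one; the exo paths are not compared here. Starting with the two halogens, the barrier in electronic energy above the separated molecules at ωB97M-V/def2-TZVP//B3LYP-D3(BJ)/def2-SVP in the gas phase for the fluoro member, 18.7 kcal/mol, and that for the chloro member, 18.1 kcal/mol, are about the same. Moving from halogen to a carbon group, the barrier in electronic energy above the separated molecules at ωB97M-V/def2-TZVP//B3LYP-D3(BJ)/def2-SVP in the gas phase for the trifluoromethyl member, 17.0 kcal/mol, is lower than that for the chloro member, 18.1 kcal/mol. Among the carbon groups, the barrier in electronic energy above the separated molecules at ωB97M-V/def2-TZVP//B3LYP-D3(BJ)/def2-SVP in the gas phase for the trifluoromethyl member, 17.0 kcal/mol, is lower than that for the cyano member, 18.5 kcal/mol. For the remaining pair, the barrier in electronic energy above the separated molecules at ωB97M-V/def2-TZVP//B3LYP-D3(BJ)/def2-SVP in the gas phase for the methyl member, 17.2 kcal/mol, is lower than that for the cyano member, 18.5 kcal/mol. Over all five members the calculation leaves a range of 1.7 kcal/mol between the lowest and the highest value of the barrier in electronic energy above the separated molecules at ωB97M-V/def2-TZVP//B3LYP-D3(BJ)/def2-SVP in the gas phase in the series. On the energies of the geometry optimisation itself the spread is a range of 1.9 kcal/mol between the lowest and the highest value of the barrier in electronic energy above the separated molecules at B3LYP-D3(BJ)/def2-SVP in the gas phase in the series.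

Which other quantity changes from member to member? Take the reaction energy to begin with. How much energy does ring closure return with each group? The five values come out as follows, in rising order of the reaction energy in electronic energy between the separate, relaxed molecules of the two sides at ωB97M-V/def2-TZVP//B3LYP-D3(BJ)/def2-SVP in the gas phase: the trifluoromethyl member, -51.8 kcal/mol; the chloro member, -49.9 kcal/mol, and the cyano member, -49.8 kcal/mol, and the methyl member, -49.7 kcal/mol, and the fluoro member, -48.9 kcal/mol, about the same.

Next, the geometry at the saddle point. Are the two new bonds equally long there, given that the group on C8 stands beside only one of them? For the halogens, C4-C7 at the transition state of the fluoro member, 2.13 Å, is shorter than C5-C1, 2.41 Å, and C4-C7 at the transition state of the chloro member, 2.14 Å, is shorter than C5-C1, 2.40 Å. With the fluorinated carbon group, C4-C7 at the transition state of the trifluoromethyl member, 2.16 Å, is shorter than C5-C1, 2.39 Å. For the nitrile, C4-C7 at the transition state of the cyano member, 2.14 Å, is shorter than C5-C1, 2.41 Å. With the plain alkyl group, C4-C7 at the transition state of the methyl member, 2.13 Å, is shorter than C5-C1, 2.42 Å.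

Lengths are one way of looking at a forming bond, and bond orders are another. On the bookkeeping, the bond orders are of Wiberg's kind, in the IAO basis, at B3LYP-D3(BJ)/def2-SVP. How far along the path does the saddle point lie? By this count, the transition state is early in all five members. How far has each new bond come? In the optimised structure with fluorine on C8, C5-C1 has covered 26% of the way to its product bond order at the transition state of the fluoro member, whereas C4-C7 has covered 42% of the way to its product bond order. The calculation's reading of that pair is that C4-C7 is further along than C5-C1 at the transition state of the fluoro member. With chlorine in its place, C5-C1 has covered 26% of the way to its product bond order at the transition state of the chloro member and C4-C7 has covered 42% of the way to its product bond order; accordingly, at the transition state of the chloro member, C5-C1 is less advanced than C4-C7. For the group with three fluorines, C5-C1 has covered 27% of the way to its product bond order at the transition state of the trifluoromethyl member, and C4-C7 has covered 39% of the way to its product bond order. For the nitrile-bearing diene, C5-C1 has covered 26% of the way to its product bond order at the transition state of the cyano member, and C4-C7 has covered 41% of the way to its product bond order. That leaves the hydrocarbon diene, where C5-C1 has covered 25% of the way to its product bond order at the transition state of the methyl member and C4-C7 has covered 42% of the way to its product bond order. Its own verdict on the two bonds is that at the transition state of the methyl member, C5-C1 is less advanced than C4-C7.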